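Study notes on one forecast. The forecaster could see the structures, the bonds that change and the question being asked; it could see no number from the calculation. The step as drawn: `COc1cc(OC)nc(NC(=O)NS(=O)(=O)c2c([S@@:8]([CH2:2][CH:6]=[CH2:4])=[O:1])nc3ccccn23)n1>>n1c(OC)cc(nc1NC(NS(=O)(c1c([S:8][O:1][CH2:4][CH:6]=[CH2:2])nc2ccccn21)=O)=O)OC`. The drawing shows a [2,3]-sigmatropic shift of an allyl sulfoxide.

Reading the labels, S8 in the reactant carries O1, the fused ring and C2 of the allyl chain, with C6 and C4 as the double-bonded pair. C4-O1 forms and C2-S8 breaks. S8-O1 falls to a single bond, C4-C6 becomes a single bond, and C6-C2 rises to a double bond.

The forecaster reasoned that the sulfur-oxygen bond was strong and semipolar in the reactant and weaker in the product, so the step should be uphill. It expected a strong stretch of C2-S8 in the transition state, reasoning from the large size of sulfur. It expected C4-O1 to be clearly developed there and to stand some distance from its final length.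

For the barrier, the forecaster reasoned that the electron-poor fused ring on sulfur should stabilise the developing sulfenate sulfur and trim the barrier somewhat. Against that, the forecaster pictured a weak contact in the gas phase from the hydrogen on the nearby sulfonylurea nitrogen to the sulfinyl oxygen of the reactant. Losing part of that contact at the saddle point would raise the barrier a little. It judged the two effects to be small and opposed.

The origin of energies and geometries is OrbMol v2, a neural network potential. The scale is gas-phase electronic energy, from the starting minimum.

How high does this step climb? The calculation returns a barrier of 26.9 kcal/mol. The blind forecast of 23.0 kcal/mol for the barrier came out 3.9 kcal/mol too low. The barrier comes from a single initial conformer.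

Next, how far the bonds have changed. Wiberg bond orders were taken from GFN2-xTB. The two drawn bonds show a C4-O1 bond order of 0.38 in the transition structure and a C2-S8 bond order of 0.33. For the bonds beside them, the calculation finds an S8-O1 bond order of 1.52, a C6-C2 bond order of 1.54 and a C4-C6 bond order of 1.41.

Now the lengths. The sulfur side shows C2-S8 measuring 1.82 Å at the start of the path and C2-S8 at 2.46 Å in the transition state. The forecast of 2.40 Å for C2-S8 turned out 0.06 Å too short. On the oxygen side, the optimised structures have a C4-O1 distance of 1.45 Å at the path's end and C4-O1 at 1.97 Å at the saddle point. The forecast of 2.10 Å for C4-O1 proved 0.13 Å too long. The potential was trained to match ωB97M-V/def2-TZVPD. The energy of the saddle point was lowered by three tenths of a kcal/mol, to agree with DFT on similar steps. Not drawn is a hydrogen bond at the start, from a hydrogen on nitrogen to O1.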